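What does this step do to its bonds, and what barrier does the calculation give for it: `Clc1ccccc1[C:4](=[O:6])[SiH3:7]>>Clc1ccccc1[C:4][O:6][SiH3:7]`?

Si7-O6 has to be made and Si7-C4 has to be broken, and those are the bonds to keep in view while you read the structures. As drawn, from left to right, this step is a 1,2-shift of silicon from carbon to oxygen in an acylsilane.

Start with the reactant, `[O:6]=[C:4]([SiH3:7])c1ccccc1Cl`, and take its atoms one at a time. C4 is the carbonyl carbon: it carries a double bond to O6, a single bond to Si7 and a single bond to a carbon of a benzene ring. O6 is bonded to C4 alone. Si7 is bonded to C4 and bears three hydrogens, which makes it a plain silyl group. The six-membered ring carries one chlorine, on the ring carbon next to the one that bears C4, which is the ortho position. The molecule is neutral, and every atom in it is drawn with zero formal charge.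

Now the changes between the labelled atoms. Si7 keeps its three hydrogens and exchanges its partner: Si7-C4 breaks and Si7-O6 forms. C4-O6 drops to a single bond. The benzene ring and its chlorine appear unchanged on both sides of the arrow, and the bond from C4 to the ring stands on both sides as well.

In the product, `[SiH3:7][O:6][C:4]c1ccccc1Cl`, O6 links C4 to Si7, and C4 is left with two neighbours, O6 and the ring carbon.

Geometries from B3LYP-D3(BJ)/def2-SVP; on them electronic energies in the gas phase, barriers from the reactant at its lowest located minimum. The barrier of this step: 35.2 kcal/mol at B3LYP-D3(BJ)/def2-SVP; 28.3 kcal/mol at ωB97M-V/def2-TZVP; the move, -6.9 kcal/mol. The class's own record, 81 steps computed alike: a median move of -7.1 kcal/mol, eight of ten from -7.7 kcal/mol to -6.7 kcal/mol: this step lies inside that span. The barrier at B3LYP-D3(BJ)/def2-SVP with the class's median added came within 0.6 kcal/mol of the barrier at ωB97M-V/def2-TZVP in eight of ten or more of these steps: allow for as much on a next step of the class. For this step the sum is 28.1 kcal/mol and the barrier at ωB97M-V/def2-TZVP 28.3 kcal/mol: 0.2 kcal/mol apart, within the allowance; taken as it is, the barrier at B3LYP-D3(BJ)/def2-SVP misses that at ωB97M-V/def2-TZVP by 6.9 kcal/mol; this step is one of the 81 steps counted.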